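`COCc1ccc(-[c:4]2[n:2][s:5][c:6](=O)[o:9]2)o1`

A furan ring sits on C4 and a carbonyl oxygen on C6 in the reaction as drawn, `COCc1ccc(-[c:4]2[n:2][s:5][c:6](=O)[o:9]2)o1>>COCc1ccc([C:4]#[N+:2][S-:5])o1.O=[C:6]=[O:9]`. As drawn, from left to right, this step is a loss of carbon dioxide from a 1,3,4-oxathiazol-2-one to a nitrile sulfide. The reactant `COCc1ccc(-[c:4]2[n:2][s:5][c:6](=O)[o:9]2)o1` joins two five-membered rings by a single carbon-carbon bond. One is a furan with a methoxymethyl group on one of the two carbons beside its ring oxygen; the other such carbon is attached to C4. In the second ring, C4 is bonded to N2 and O9, N2 is bonded to S5, and C6 is bonded to S5 and O9. Neither C4 nor C6 bears a hydrogen, and N2 and S5 bear no substituent. Two bonds break: C4-O9 and S5-C6. No pair of atoms is newly bonded on the product side. That side holds two molecules. One is `COCc1ccc([C:4]#[N+:2][S-:5])o1`, in which C4 stands on the furan ring and is drawn with a triple bond to N2; N2 carries a formal positive charge and S5, bonded to N2 alone, a formal negative charge. The other is `O=[C:6]=[O:9]`, carbon dioxide, in which C6 is double-bonded to O9 and to the carbonyl oxygen. A reaction energy is the difference between the separate, relaxed molecules of the two sides; one set of geometries, optimised at B3LYP-D3(BJ)/def2-SVP, serves both levels; all energies are electronic energies in the gas phase. This step's reaction energy is 13.2 kcal/mol at B3LYP-D3(BJ)/def2-SVP and 11.0 kcal/mol at B3LYP-D3(BJ)/def2-TZVP: a shift of -2.2 kcal/mol. Over 261 counted steps of this class, the shift has its median at -2.9 kcal/mol; -3.2 kcal/mol to -2.2 kcal/mol holds eight of ten; among those counted, this step lies at the upper end of that span. On a further step of the class, take 2.9 kcal/mol off its reaction energy at B3LYP-D3(BJ)/def2-SVP to estimate the one at B3LYP-D3(BJ)/def2-TZVP, allowing 0.7 kcal/mol (how far that span reaches from its median); that margin is on the change of level alone. This step by the rule: 13.2 kcal/mol less 2.9 kcal/mol comes to 10.3 kcal/mol; the calculation at B3LYP-D3(BJ)/def2-TZVP has 11.0 kcal/mol, a gap of 0.7 kcal/mol, inside the margin. B3LYP-D3(BJ)/def2-TZVP puts this step's reaction energy too low: on the same geometries ωB97M-V/def2-TZVP gives +21.7 kcal/mol.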